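`CN1[CH2:6][C:5](c2ccccc2F)=[C:8](C)[CH2:1]1`

Let us start at the board with the ring as drawn. It has five members: a nitrogen carrying a methyl group, two ring methylene carbons, C6 and C1, both joined to that nitrogen, and between them the double bond C5-C8. C5 carries an ortho-fluorophenyl group and C8 carries a methyl group. Each carbon that gives up a hydrogen therefore has the nitrogen on one side and a substituted alkene carbon on the other.

We write the step out in full: `CN1[CH2:6][C:5](c2ccccc2F)=[C:8](C)[CH2:1]1>>Cn1[cH:6][c:5](-c2ccccc2F)[c:8](C)[cH:1]1.[H][H]`. As drawn, from left to right, this step is a loss of dihydrogen from a five-membered ring (a 1,4-elimination across the ring). Two bonds break, C6-H6 and C1-H1, and one forms, H6-H1, which leaves C6 and C1 with one hydrogen each.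

The saddle point and the minima on both sides are optimised at B3LYP-D3(BJ)/def2-SVP, and the other two levels are single points on those structures. So what do we ask here? How high is the barrier of this one saddle point at each level, and how far apart are the numbers?

For what comes next, energies are given in electronic energy at B3LYP-D3(BJ)/def2-SVP in the gas phase, unless something else is named, and a barrier is counted from the reactant at its lowest located minimum. For the saddle point itself, the calculation finds a barrier of 45.6 kcal/mol in electronic energy above the reactant at its lowest located minimum at B3LYP-D3(BJ)/def2-SVP in the gas phase. The next level, on those same structures, brings a barrier of 50.1 kcal/mol in electronic energy above the reactant at its lowest located minimum at B3LYP/6-31G(d)//B3LYP-D3(BJ)/def2-SVP in the gas phase. The third level in our row brings a barrier of 50.4 kcal/mol in electronic energy above the reactant at its lowest located minimum at ωB97X-D/6-311+G(d,p)//B3LYP-D3(BJ)/def2-SVP in the gas phase.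

Now we turn to the two ends of the step, the starting ring on one side and the new ring with dihydrogen on the other. In the same order of levels, we write down a reaction energy of 5.9 kcal/mol in electronic energy between the separate, relaxed molecules of the two sides at B3LYP-D3(BJ)/def2-SVP in the gas phase. Beside it goes a reaction energy of 6.1 kcal/mol in electronic energy between the separate, relaxed molecules of the two sides at B3LYP/6-31G(d)//B3LYP-D3(BJ)/def2-SVP in the gas phase. The row closes with a reaction energy of 10.0 kcal/mol in electronic energy between the separate, relaxed molecules of the two sides at ωB97X-D/6-311+G(d,p)//B3LYP-D3(BJ)/def2-SVP in the gas phase.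

Back to the barrier, and to the gap between each single-point level and the level of the geometry. Going from B3LYP-D3(BJ)/def2-SVP to B3LYP/6-31G(d)//B3LYP-D3(BJ)/def2-SVP, in electronic energy in the gas phase, raises the barrier, counted from the reactant at its lowest located minimum, by 4.5 kcal/mol. For the remaining level, going from B3LYP-D3(BJ)/def2-SVP to ωB97X-D/6-311+G(d,p)//B3LYP-D3(BJ)/def2-SVP, in electronic energy in the gas phase, raises the barrier, counted from the reactant at its lowest located minimum, by 4.8 kcal/mol.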